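The bonds to be made and broken lie between the named atoms of `O=[N+]([O-])c1cccc(C[C:4]#[CH:2])c1.C[S:8][OH:7]>>C[S@@:8](/[CH:2]=[CH:4]/Cc1cccc([N+](=O)[O-])c1)=[O:7]`: C4-H7 and C2-S8 are to form, and O7-H7 is to break. As drawn, from left to right, this step is a syn addition of a sulfenic acid to an alkyne over five centres, giving the vinyl sulfoxide. The alkyne is a terminal one: C2 carries a hydrogen and is triple-bonded to C4, and C4 carries a methylene group that links it to a benzene ring. That six-membered ring bears a nitro group meta to the methylene group. The second molecule is the sulfenic acid, in which S8 carries a methyl group and O7, and O7 carries H7 as its sole hydrogen. Sulfur and oxygen are joined there by a single bond. The C4-C2 triple bond of the alkyne is a double bond in the product. In the product C2 bears S8 and its own hydrogen, C4 bears the former H7 and the methylene group, and S8 and the methylene group lie trans across that double bond, which places S8 and H7 cis. The sulfur carries the methyl group, C2 and an oxygen drawn as doubly bonded, and it is drawn as a stereocentre with a defined configuration. Electronic energies in the gas phase, barriers from the separated molecules; both levels on geometries from B3LYP-D3(BJ)/def2-SVP. The barrier of this step: 7.8 kcal/mol at B3LYP-D3(BJ)/def2-SVP; 14.0 kcal/mol at ωB97M-V/def2-TZVP; the move, +6.2 kcal/mol. That move has a median of +6.1 kcal/mol in its class (338 steps computed alike) and runs from +5.4 kcal/mol to +6.8 kcal/mol in eight of ten: this step lies inside that span. What carries over to a next step computed alike is the barrier at B3LYP-D3(BJ)/def2-SVP plus the class's median, with an allowance of 0.7 kcal/mol, as an estimate of the barrier at ωB97M-V/def2-TZVP: of the steps counted, eight of ten or more bear that out. Taken as it is, this step's barrier at B3LYP-D3(BJ)/def2-SVP misses the one at ωB97M-V/def2-TZVP by 6.2 kcal/mol; with the median added the sum reads 13.9 kcal/mol and misses by 0.1 kcal/mol: within the allowance. The 338 steps counted include this step.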